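`C[c:9]1[nH][c:8](N)[cH:7][cH:6]1`

Which of the bonds C8-C9, C8-C7, C7-C6 and C9-C6 have to be made, and which have to be changed, in `C[c:9]1[nH][c:8](N)[cH:7][cH:6]1>>C[C@:9]12N[C@@:8]1(N)[CH:7]=[CH:6]2`? The bonds that change in this step: a carbon-carbon bond forms, an aromatic carbon-carbon bond becomes a double bond, two aromatic carbon-carbon bonds become single bonds and two aromatic carbon-nitrogen bonds become single bonds; the members of its class, steps that start from one molecule, drawn from two public data sets and recomputed here, share this pattern. Of a structure only the changing bonds, and which of them have an atom in common, decide on membership; 9 non-hydrogen atoms is the largest member's size. The reactant is a pyrrole, a five-membered aromatic ring in which the nitrogen, bearing its hydrogen, stands between C8 and C9, while C7 and C6 complete the ring on the other side. C9 carries a methyl group, C8 carries an amino group, and C7 and C6 carry one hydrogen each. C8 and C9 are linked through the nitrogen and through the two-carbon path of C7 and C6. The bond to be made is C8-C9, between the two ring carbons that flank the nitrogen. No bond is broken outright: the other three labelled bonds change order. C8-C7 drops to a single bond, C9-C6 drops to a single bond, and C7-C6 rises to a double bond. The product is a bicycle: a three-membered ring of C8, C9 and the nitrogen shares the new bond C8-C9 with a four-membered ring of C8, C7, C6 and C9, and this four-membered ring holds the double bond. C9 now bears the methyl group, the nitrogen, C8 and C6, and C8 bears the amino group, the nitrogen, C9 and C7. The two barriers told here count from the minimum at the reactant end of the path; in this class one molecule passes through the saddle point; all at B3LYP-D3(BJ)/def2-SVP, geometries and harmonic frequencies too, as an ideal gas at 298.15 K and 1 atm. From electronic to Gibbs free energy a barrier adds three changes: zero-point energy, thermal enthalpy, and entropy times minus the temperature. The electronic barrier of this step, 97.2 kcal/mol, becomes 95.0 kcal/mol in free energy: the correction amounts to -2.2 kcal/mol. 58 steps counted for the class: a median correction of -1.8 kcal/mol, four in five between -2.8 kcal/mol and -0.9 kcal/mol; this step's correction lies inside that range. With only the electronic barrier of a further step in hand: take off 1.8 kcal/mol, keep 1.0 kcal/mol as margin; at least four of five counted steps lay inside. For this step the median correction gives 95.4 kcal/mol, the computed barrier 95.0 kcal/mol: a gap of 0.4 kcal/mol, inside the margin.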